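In `C[Si](C)(C)O/[CH:9]=[CH:5]/[CH2:3][S:7][C:2]#[N:4]>>C[Si](C)(C)O[C@H:9]([CH:5]=[CH2:3])[N:4]=[C:2]=[S:7]`, the bond to be made is N4-C9 and the bond to be broken is S7-C3. The step drawn here, read from left to right, is a [3,3]-sigmatropic rearrangement of an allylic cyanate or thiocyanate to an isocyanate or isothiocyanate. The reactant is an allylic thiocyanate: S7 is bonded to the methylene carbon C3 and to the cyano carbon C2, whose triple bond runs to N4. C3 is attached to C5, and C5 is joined by a double bond to C9, with C3 and the oxygen on C9 drawn trans across it. C9 bears one hydrogen and that oxygen, which carries the trimethylsilyl group. In the product, C2-S7 rises to a double bond, and N4-C2 is drawn double where the reactant has it triple. C5-C9 drops to a single bond and C3-C5 rises to a double bond, with C3 as a terminal methylene group. C9 has four different partners in the product: hydrogen, oxygen, N4 and C5, and it is drawn with one defined configuration. At the saddle point the reacting atoms form a ring of six atoms. Every barrier is taken from the reactant at its lowest located minimum; every structure stays as optimised in the gas phase; a solvent model changes the energy alone; all barriers rest on electronic energies from B3LYP-D3(BJ)/def2-SVP. This step's barrier stands at 8.6 kcal/mol in a conductor-like polarizable continuum model of acetonitrile and at 7.7 kcal/mol in the SMD (solvation model based on density) continuum model of acetonitrile; the shift with the change of model is -0.9 kcal/mol. Looking at all 384 counted steps of this class, this change of model moves the barrier by -0.7 kcal/mol in the median; -1.3 kcal/mol to -0.3 kcal/mol covers eight of ten steps; this step, itself counted, lies within that span. If a further step of this class is in question, the barrier in the conductor-like model of acetonitrile less 0.7 kcal/mol serves as the estimate of the one in the SMD model of acetonitrile, plus or minus 0.6 kcal/mol, the farthest that the span runs from its median; the margin is on the shift alone, not on how true either model is; at 0.6 kcal/mol the margin is over half of the median's 0.7 kcal/mol: the rule says which way the barrier shifts rather than how far. With this step's own numbers the rule reads 8.6 kcal/mol less 0.7 kcal/mol, or 7.9 kcal/mol, and the calculation in the SMD model of acetonitrile has 7.7 kcal/mol, and that leaves 0.2 kcal/mol, inside the margin; the barrier in the conductor-like model of acetonitrile, left as it is, lies 0.9 kcal/mol from the value computed in the SMD model of acetonitrile. On the same geometries the more reliable ωB97M-V/def2-TZVP puts this step's gas-phase barrier 7.7 kcal/mol higher than B3LYP-D3(BJ)/def2-SVP does.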